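`O=[C:4]1[CH2:3][CH:9]=[CH:7][C@H:1](c2ccco2)[O:8]1`

A furan ring sits on C1, the ring carbon that also holds O8, and O8 is joined in turn to the carbonyl carbon C4: `O=[C:4]1[CH2:3][CH:9]=[CH:7][C@H:1](c2ccco2)[O:8]1>>O=[C:4]=[O:8].c1coc(/[CH:1]=[CH:7]/[CH:9]=[CH2:3])c1`.

As drawn, from left to right, this step is a retro-hetero-Diels-Alder loss of carbon dioxide from a 3,6-dihydro-2-pyranone to a diene.

The reactant is a lactone, with C4, C3, C9, C7, C1 and O8 making up its six-membered ring. C3 is a methylene carbon between C4 and C9, and C9 and C7 share the one carbon-carbon double bond of that ring. C1 is a stereocentre as drawn; it bears one hydrogen and is joined to the furan at the carbon next to the furan oxygen. Two bonds break: C3-C4 and C1-O8. C4 departs with both of its oxygens as carbon dioxide, and O8-C4 rises to a double bond. The other product is an open-chain diene with the furan on C1. In it, C3-C9 rises to a double bond, C7-C1 rises to a double bond, and C9-C7 drops to a single bond. C3 is the methylene end of the chain, the C7-C1 double bond is drawn trans, and C1 is a stereocentre no longer.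

As its zero a barrier has the reactant at its lowest located minimum; every barrier here is an electronic energy at B3LYP-D3(BJ)/def2-SVP; a solvent model enters by single points alone, on the geometries optimised in the gas phase.

In the gas phase this step's barrier is 27.4 kcal/mol; in a conductor-like polarizable continuum model of acetonitrile it is 21.9 kcal/mol, and the shift is -5.5 kcal/mol.

Taking the 493 counted steps of the class together, the barrier shifts by a median of -2.4 kcal/mol, in eight of ten steps by -4.2 kcal/mol to -0.8 kcal/mol; this step is one of the counted; it lies below that span.

When a further step of the class is taken up, the barrier in the gas phase less 2.4 kcal/mol serves as the estimate of the one in the conductor-like model of acetonitrile; the margin that goes with the estimate is 1.8 kcal/mol, the span's greatest distance from the median; the margin takes up the spread of the shift: how near a continuum model comes to a real solvent is another matter; with 1.8 kcal/mol of margin on 2.4 kcal/mol, eight cases of ten share the sign of the shift, while its size runs from -4.2 kcal/mol to -0.8 kcal/mol.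

This step's barrier by the rule is 27.4 kcal/mol less 2.4 kcal/mol, which is 25.0 kcal/mol; the barrier computed in the conductor-like model of acetonitrile is 21.9 kcal/mol, and that leaves 3.1 kcal/mol, outside the margin; without the 2.4 kcal/mol of the rule the gap is 5.5 kcal/mol. With the geometries unchanged, a better level, ωB97M-V/def2-TZVP, gives this step a gas-phase barrier of 35.4 kcal/mol.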